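The bonds to be made and broken in `FC(F)[C@H:5]1[CH:8]=[CH:2][O:9]1>>FC(F)/[CH:5]=[CH:8]/[CH:2]=[O:9]` are these: O9-C5 breaks, and no bond forms between atoms that were apart. The other three changes lie among atoms that stay bonded. O9-C2 rises to a double bond, C8-C5 rises to a double bond, and C2-C8 drops to a single bond. The reactant is a four-membered ring of three carbon atoms and one oxygen atom, with O9 joined to both C2 and C5 and a double bond between C2 and C8. C5 carries a hydrogen atom and the difluoromethyl group and is the stereocentre of the reactant. Breaking O9-C5 opens that ring, so the same atoms end up as an unbranched chain that runs C5, C8, C2, O9. The product is an unsaturated aldehyde: C2 is the aldehyde carbon, with O9 as its carbonyl oxygen, and C5 and C8 are the two carbons of the alkene. O9 passes from two carbon neighbours to one, and its two bonds to carbon become a double bond to C2. C5 passes from four neighbours to three, so its stereocentre is gone, and the product is drawn with the difluoromethyl group and C2 trans across the new alkene. C8 and C2 keep their three neighbours each, and each keeps its hydrogen atom. Bookkeeping over these atoms closes the account: as drawn, five electron pairs bond C5, C8, C2 and O9 to one another in the reactant, and five do so in the product. The reactant holds one double bond among these atoms and the product holds two, which balances the loss of O9-C5. Nothing changes in the difluoromethyl group: its carbon and both fluorine atoms stay as drawn, and no atom enters or leaves, so the step is an isomerisation of one molecule. Neither side carries a formal charge. How high is the barrier to breaking O9-C5 in this ring?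

Energies are electronic, at B3LYP-D3(BJ)/def2-SVP; the barrier is counted from the minimum at the reactant end of the path; each number in a solvent rests on single points at the gas-phase geometries and is set against the gas phase; 0.5 kcal/mol or less counts as about the same. The calculation gives the ring opening a barrier of 28.0 kcal/mol in the gas phase. The conductor-like model lowers the barrier by 0.5 kcal/mol in acetonitrile and lowers it by 0.3 kcal/mol in toluene: both count as about the same as in the gas phase. SMD lowers the barrier by 0.3 kcal/mol in acetonitrile and lowers it by 0.1 kcal/mol in toluene: both count as about the same as in the gas phase. The conductor-like model and SMD lie within 0.5 kcal/mol of each other in the barrier, for each solvent. By charge is meant the IAO charge. The labelled atoms are the ring atoms of the reactant as drawn, C5, C8, C2 and O9: O9-C5 breaks, O9-C2 and C8-C5 each rise to a double bond, and C2-C8 drops to a single bond. The labelled atoms bear 0.11 e more charge, whatever its sign, at the transition state than at the reactant end of the path. Of every 100 steps computed alike whose labelled atoms bear over 0.10 e more charge, signs aside, at the transition state, acetonitrile in the conductor-like model lowers the barrier in 64, leaves it about the same in 21 and raises it in 15: this step is one of the 21 with about the same barrier; in SMD acetonitrile leaves this step's barrier about the same.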